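Start with what sits on the reacting atoms. In `Br[C:8]#[N+:2][O-:7]` the carbon C8 carries a bromine and is joined to N2, which carries the oxide oxygen O7. In `O=[N+]([O-])/[CH:5]=[CH:3]/C1CC1` the alkene carbon C5 bears the nitro group, and C3 bears a cyclopropyl ring on the opposite side of the double bond. The product `O=[N+]([O-])[C@@H:5]1[C:8](Br)=[N:2][O:7][C@H:3]1C1CC1` holds a five-membered ring made of C5, C8, N2, O7 and C3. To get there, C8-C5 forms and O7-C3 forms. The triple bond drawn between C8 and N2 ends as a double bond, and the alkene bond between C5 and C3 ends as a single bond.

How high would the climb be, judged from the drawings alone? The forecaster reasoned that the slim, linear three-atom partner should meet few obstacles on its approach. It thought that the nitro group and the bromine should bring the frontier orbitals of the two partners close in energy, so that the barrier should be a low one. For the reaction energy, the forecaster argued that two pi bonds would be traded for two sigma bonds. It reasoned that one of these pi bonds belongs to an energy-rich starting molecule, so a strong release of energy was expected.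

Before any number, the convention: what follows is electronic energy at ωB97M-V/def2-TZVP on geometries from B3LYP-D3(BJ)/def2-SVP in the gas phase wherever nothing else is named, with each barrier counted from the separated molecules. For this saddle point the calculation finds a 9.8 kcal/mol barrier in electronic energy above the separated molecules at ωB97M-V/def2-TZVP//B3LYP-D3(BJ)/def2-SVP in the gas phase. On the height of the climb, the blind forecast of 12.0 kcal/mol for the barrier in electronic energy above the separated molecules at ωB97M-V/def2-TZVP//B3LYP-D3(BJ)/def2-SVP in the gas phase was 2.2 kcal/mol too high. The product side comes with a reaction energy of -52.5 kcal/mol in electronic energy between the separate, relaxed molecules of the two sides at ωB97M-V/def2-TZVP//B3LYP-D3(BJ)/def2-SVP in the gas phase. The blind forecast of -45.0 kcal/mol for the reaction energy in electronic energy between the separate, relaxed molecules of the two sides at ωB97M-V/def2-TZVP//B3LYP-D3(BJ)/def2-SVP in the gas phase was 7.5 kcal/mol too high.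

One saddle point can carry several numbers. With the geometries kept fixed, the barrier in electronic energy above the separated molecules in the gas phase, always with the saddle point and the minima on both sides as optimised at B3LYP-D3(BJ)/def2-SVP, comes to 5.1 kcal/mol at B3LYP-D3(BJ)/def2-SVP, 8.0 kcal/mol at PBE0-D3(BJ)/def2-TZVP, 9.8 kcal/mol at ωB97X-D/def2-SVP and 9.8 kcal/mol at ωB97M-V/def2-TZVP. Seen as a step away from the geometry's own method, in electronic energy in the gas phase, the change from B3LYP-D3(BJ)/def2-SVP to PBE0-D3(BJ)/def2-TZVP//B3LYP-D3(BJ)/def2-SVP raises the barrier, counted from the separated molecules, by 2.9 kcal/mol. Likewise, in electronic energy in the gas phase, the change from B3LYP-D3(BJ)/def2-SVP to ωB97X-D/def2-SVP//B3LYP-D3(BJ)/def2-SVP raises the barrier, counted from the separated molecules, by 4.7 kcal/mol.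

The surroundings come last. For the toluene models, going from the gas phase to a conductor-like polarizable continuum model of toluene at B3LYP-D3(BJ)/def2-SVP, in electronic energy, raises the barrier, counted from the separated molecules, by 1.3 kcal/mol, and going from the gas phase to the SMD (solvation model based on density) continuum model of toluene at B3LYP-D3(BJ)/def2-SVP, in electronic energy, raises the barrier, counted from the separated molecules, by 1.6 kcal/mol. For acetonitrile, going from the gas phase to a conductor-like polarizable continuum model of acetonitrile at B3LYP-D3(BJ)/def2-SVP, in electronic energy, raises the barrier, counted from the separated molecules, by 2.4 kcal/mol, and going from the gas phase to the SMD (solvation model based on density) continuum model of acetonitrile at B3LYP-D3(BJ)/def2-SVP, in electronic energy, raises the barrier, counted from the separated molecules, by 1.7 kcal/mol.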